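Which groups sit on or next to the reacting atoms in `C=C[C:2](C(=O)OC)=[N+:5]=[N-:3].FC(F)(F)[C:6]#[CH:9]>>C=C[C@@:2]1(C(=O)OC)[N:5]=[N:3][C:6](C(F)(F)F)=[CH:9]1`? As drawn, from left to right, this step is a 1,3-dipolar cycloaddition of a diazo compound to an alkyne.

In the diazo compound, C2 bears a vinyl group and a methyl ester group, and its remaining link is the double bond to N5. C2 carries no hydrogen. N5 bears the formal positive charge, and N3, at the end of the chain, bears the formal negative charge. In the alkyne, C6 bears the trifluoromethyl group and C9 bears a hydrogen.

Which atoms of the two molecules become joined? The labels pair them: C2 meets C9, the alkyne carbon with the hydrogen, and N3 meets C6, the alkyne carbon with the trifluoromethyl group. C2-C9 forms and N3-C6 forms. These are the two bonds that form, and each of them links the diazo compound to the alkyne. The bonds within the vinyl group, the ester group and the trifluoromethyl group stay as drawn.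

What becomes of the bonds already present between the reacting atoms? C2-N5 drops to a single bond. C9-C6 drops to a double bond. N5-N3 is drawn as a double bond on both sides of the arrow. The drawn product carries no formal charges.

What is new in the product? A five-membered ring closes through C2, N5, N3, C6 and C9. C2 is now a saturated ring carbon with the vinyl group and the methyl ester group on it, and it is a stereocentre as drawn. C6 is a ring carbon with the trifluoromethyl group, and C9 is a ring carbon with its hydrogen.

On geometries from B3LYP-D3(BJ)/def2-SVP throughout: electronic energies in the gas phase, with barriers from the separated molecules. From B3LYP-D3(BJ)/def2-SVP to ωB97M-V/def2-TZVP this step's barrier goes from 12.4 kcal/mol to 15.7 kcal/mol: by +3.3 kcal/mol. Among the 226 steps of its class computed alike the median move is +3.7 kcal/mol; between +2.8 kcal/mol and +6.4 kcal/mol lie eight of ten: this step lies inside that span. The barrier at B3LYP-D3(BJ)/def2-SVP with the class's median added came within 2.7 kcal/mol of the barrier at ωB97M-V/def2-TZVP in eight of ten or more of these steps: allow for as much on a next step of the class. Tried on this step: 16.1 kcal/mol expected, 15.7 kcal/mol found at ωB97M-V/def2-TZVP: off by 0.4 kcal/mol, inside the allowance.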